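The bonds that change can be read directly from the labelled reaction `C=[C:8](/[N:1]=[CH:3]\N)[NH:6]O>>C=[C:8]=[N:1][C@@H:3](N)[NH:6]O`. The reactant is an open chain in which one carbon of a terminal alkene carries both a hydroxyamino group and the nitrogen of an amino-substituted imine. In the product the hydroxyamino group stands on the former imine carbon, and the alkene is cumulated with a carbon-nitrogen double bond. N6-C3 forms and N6-C8 breaks.

The IAO charges on the labelled atoms, at B3LYP-D3(BJ)/def2-SVP, in e, each at the reactant end of the path, at the transition state and at the product end: C3 0.14, 0.21, 0.20; N1 -0.37, -0.40, -0.23; C8 0.18, 0.25, 0.21; N6 -0.22, -0.11, -0.26.

N6 is the nitrogen of the hydroxyamino group, bonded to one hydrogen and to the hydroxyl oxygen, and it is the atom that migrates between the two carbons. In the calculation, N6 is more positive at the transition state than at either end of the path: by 0.11 e than at the reactant end, by 0.15 e than at the product end.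

Bond by bond, the Wiberg order (IAO basis, at B3LYP-D3(BJ)/def2-SVP) at the reactant end of the path, the transition state, the product end: N6-C3 0.00, 0.78, 0.97; N6-C8 1.03, 0.53, 0.00; C3-N1 1.65, 1.00, 0.94; C8-N1 1.15, 1.67, 2.08.

C3 is the imine carbon that bears the amino group, and C8 is the alkene carbon from which the hydroxyamino group departs; with N1 between them and N6 bridging, the reacting atoms form a ring of four atoms at the transition state. Within that ring, of the bonds that form or break, N6-C3, which forms, has come furthest at the transition state, 81% of its change in bond order, and N6-C8, which breaks, least, 49%. The synchronicity at the transition state is 0.76: it is counted only over the bonds that form or break (N6-C3 and N6-C8), not over those that only change their order, and 1 would mean that all of them have gone through the same share of their change in bond order. In the mode that belongs to the single imaginary frequency of 491i cm-1 at the transition state, N6-C8 has the largest share of the stretching of the two forming and breaking bonds: 95%.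

Both bonds that form or break end at N6. Reactant end of the path, transition state, product end: in that order, the sum of the Wiberg orders of the changing bonds that end at one atom: N6 (N6-C3 and N6-C8): 1.03, 1.31, 0.97, the transition state's the highest of the three. Of every 100 labelled nitrogen and oxygen atoms, in the steps computed for this set as this one was, that have two or more changing bonds and are more positive at the transition state than at either end of the path, the sum of these bonds' orders is highest at the transition state, by 0.10 or more against both ends, in 97, neither highest nor lowest by that much in 2, and lowest in 1; N6 is one of the 97 with the highest sum at the transition state.

For the migration of the hydroxyamino group from C8 to C3 the computed path has a barrier of 47.7 kcal/mol in electronic energy above the minimum at the reactant end of the path at ωB97M-V/def2-TZVP//B3LYP-D3(BJ)/def2-SVP in the gas phase.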